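As drawn, the reaction is `C[C@@]1(O)[C@H](OC(c2c(O)cc(cc2C)O)=O)CC2C=C(/[CH:8]=[CH:7]/C(=O)O)OCC=2C1=O.[CH:1]1[CH:4]=[CH:9]C[CH:5]=1>>O=C1[C@]([C@H](OC(c2c(O)cc(O)cc2C)=O)CC2C=C(OCC1=2)[C@H:8]1[C@H:7](C(=O)O)[C@@H:9]2C[C@H:5]1[CH:1]=[CH:4]2)(C)O`. In the substrate a double bond joins C8 and C7; C7 bears the carboxylic acid group, and C8 is bonded to a ring carbon that carries the ring oxygen. In the cyclopentadiene, C5 is double-bonded to C1, C1 is singly bonded to C4, and C4 is double-bonded to C9, while a methylene carbon links C5 and C9. In the product, C8-C5 and C7-C9 are new bonds. C8-C7, C5-C1 and C4-C9 each drop to a single bond, and C1-C4 becomes double. The drawing shows a Diels-Alder reaction.

The forecaster saw the drawings, the bonds that change, the method and what was asked, but no number. The barrier should resemble that of a simple acrylic-type alkene adding to the cyclopentadiene. The extra substituent at C8 should add some cost and should give up conjugation as the alkene pyramidalizes, and the ring oxygen should donate some electron density. Against this, the extended acceptor chain should lower the empty orbital of the alkene, and dispersion contact between the two molecules should stabilize the transition state. The forecaster concluded that these effects would roughly cancel. For the geometry, the acid group alone would make C8 the more electrophilic end. The forecaster argued that the vinylogous ketone chain would instead make C7 the electrophilic terminus, because attack at C7 would push developing charge and spin onto C8 and into the long conjugated system. The forecaster judged C8 to be the more hindered carbon as well, with the ring substituent there and only the small acid group at C7. The forecaster concluded that the transition state would be mildly asynchronous, with C7-C9 somewhat shorter than C8-C5.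

The geometries and energies were produced by a neural network potential, OrbMol v2. The potential imitates ωB97M-V with def2-TZVPD. Energies and geometries both include a correction from a small network trained on related steps at the potential's target DFT level. The scale is gas-phase electronic energy, from the isolated molecules. For the addition of the cyclopentadiene to the substrate, the computation gives an 11.4 kcal/mol barrier. The blind forecast of 14.0 kcal/mol for the barrier turned out 2.6 kcal/mol too high. The step as a whole comes with a -27.6 kcal/mol reaction energy, between the separate, relaxed molecules of the two sides. A single starting conformer underlies the barrier.

The next question concerns the bonds themselves. GFN2-xTB gave charges and Wiberg bond orders. The two bonds that form carry a bond order of 0.31 for C8-C5 in the transition state and a bond order of 0.32 for C7-C9. The alkene of the substrate has a bond order of 1.40 for C8-C7. Within the cyclopentadiene, the same structure has a bond order of 1.45 for C5-C1, a bond order of 1.41 for C1-C4 and a bond order of 1.44 for C4-C9. Between the two molecules, the substrate has taken up electron density at the saddle point, while the cyclopentadiene has given up electron density at the transition state.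

The lengths remain. The product has C8-C5 at 1.57 Å at the path's product end and C7-C9 at 1.58 Å at the product end. The optimised transition state has C8-C5 at 2.20 Å. The guess of 2.32 Å for C8-C5 lay 0.12 Å too long. Turning to the other new bond, the same structure has C7-C9 at 2.19 Å at the saddle point. The forecast of 2.20 Å for C7-C9 came out 0.01 Å too long.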